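In `C/[N:1]=[CH:5]/[CH:6]=[C:8](/c1ccccc1Cl)[O:9][C:4](C)=O>>C[N:1](/[CH:5]=[CH:6]\[C:8](c1ccccc1Cl)=[O:9])[C:4](C)=O`, N1-C4 forms. O9-C4 breaks. The step drawn here, read from left to right, is a 1,5-shift of an acyl group from oxygen to nitrogen.

The reactant is an open chain with an imine at one end and an enol acetate at the other. N1 carries a methyl group and is double-bonded to C5. C5 carries one hydrogen and is joined by a single bond to C6, which also carries one hydrogen. C6 is double-bonded to C8. C8 has two further substituents: an ortho-chlorophenyl ring and O9. O9 is the link to the acetyl group, whose carbon is C4; C4 bears a methyl group and a doubly bonded oxygen of its own. As drawn, O9 and C5 stand on the same side of the C6-C8 double bond, while the methyl group on N1 and C6 stand on opposite sides of the N1-C5 double bond.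

C4 keeps its methyl group and its doubly bonded oxygen and changes partner, from O9 to N1. Four further bonds of the chain change order. C5-C6 rises to a double bond, C8-O9 rises to a double bond, N1-C5 drops to a single bond and C6-C8 drops to a single bond. No hydrogen changes place, and the ortho-chlorophenyl ring stays on C8 with its chlorine untouched.

The product is a ketone at C8, with O9 as its carbonyl oxygen. N1 is now an amide nitrogen, bearing its methyl group, C4 and C5 through three single bonds. As drawn, N1 and C8 are cis across the new C5-C6 double bond.

Counted from the reactant at its lowest located minimum: electronic energies, gas phase, geometries from B3LYP-D3(BJ)/def2-SVP throughout. 8.7 kcal/mol at B3LYP-D3(BJ)/def2-SVP, 11.4 kcal/mol at ωB97M-V/def2-TZVP: this step's barrier moves by +2.7 kcal/mol between the two. In its class, 96 steps computed alike, the same change comes to +2.3 kcal/mol in the median and to between +1.2 kcal/mol and +3.1 kcal/mol in eight of ten: this step lies inside that span. The barrier at B3LYP-D3(BJ)/def2-SVP with the class's median added came within 1.1 kcal/mol of the barrier at ωB97M-V/def2-TZVP in eight of ten or more of these steps: allow for as much on a next step of the class. On this step itself 8.7 kcal/mol with the median added gives 11.0 kcal/mol, 0.4 kcal/mol from the 11.4 kcal/mol at ωB97M-V/def2-TZVP: within that allowance; with nothing added the two barriers lie 2.7 kcal/mol apart; this step is one of the 96 steps counted.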